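`[CoH:5]<-1(<-[CH2:3]=[CH:2]1Cn1ncc2c(C)ncn2c1=O)(<-[C-]#[O+])(<-[C-]#[O+])<-[P:4](c1ccccc1)(C)C`

The organic partner is an alkene carrying a fused bicyclic heterocycle on a methylene tether at C2, and it sits side-on on Co5 through C2 and C3: `[CoH:5]<-1(<-[CH2:3]=[CH:2]1Cn1ncc2c(C)ncn2c1=O)(<-[C-]#[O+])(<-[C-]#[O+])<-[P:4](c1ccccc1)(C)C>>[Co:5]([C@@H:2](Cn1ncc2c(C)ncn2c1=O)[CH3:3])(<-[C-]#[O+])(<-[C-]#[O+])<-[P:4](C)(C)c1ccccc1`. What happens here is a hydride shift from cobalt to the end carbon of a bound alkene. The ligands on Co5 at the start include dimethylphenylphosphine and two carbon monoxide ligands, and Co5 also holds H5 as a hydride. C3-H5 forms, and Co5-H5 and Co5-C3 pass into an agostic contact. The end drawing has C2 bonded to Co5 as an alkyl carbon and C3 as a methyl group. At the start P4 stands opposite H5 on Co5, and at the end it stands beside H5. The alkene starts turned across the bond from Co5 to H5 and must line up on the way. The neural network potential OrbMol v2 yielded both geometries and energies; OrbMol v2 was fitted to ωB97M-V/def2-TZVPD, and a small network trained at this level on similar steps corrected geometries and energies alike. The complex was taken as a singlet at all three points.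

The forecaster had the drawing, the kind of step, the method and a note on the starting form, and no number. The forecaster judged that the strongly donating phosphine across from the hydride loosened the Co5-H5 bond and left H5 fairly mobile. It reasoned that the carbon monoxide ligands drew electron density away, weakened back-donation into the alkene and left the alkene loosely held and free to turn. It expected the turn of the alkene and the bend of H5 toward C3 to add to the cost, because the stabilising overlap of the starting orientation was lost before transfer began. It reckoned that the heterocycle brought some crowding near the phosphine as C2 moved onto the metal, while the methylene spacer damped electronic effects from the ring on the positive build-up at C2. It judged hydrogen migration on first-row metals to be easy and settled on a low to moderate barrier. It reasoned that an unsaturated alkyl product, perhaps held by an agostic contact, made the step only weakly downhill, and it placed the saddle point near the middle of the transfer, perhaps slightly early. It expected Co5-H5 to stretch only modestly, as the metal kept contact with the moving hydrogen, and C3-H5 to stay long.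

The zero is the starting minimum, with gas-phase electronic energy. The calculation put the step at an activation barrier of 8.4 kcal/mol. The barrier belongs to a single initial conformer. The end minus the start comes to -0.1 kcal/mol, and the two count as level. On the barrier the forecaster named 11.0 kcal/mol, which is 2.6 kcal/mol too high. C3-H5 goes from 1.64 Å in the transition structure to 1.16 Å in the second minimum. The forecast of 1.70 Å for C3-H5 in the transition state turned out 0.06 Å too long. Co5-H5 reads 1.49 Å at the saddle point, against 1.46 Å in the first minimum and 1.77 Å in the second minimum. On Co5-H5 in the transition state the forecaster named 1.54 Å, which is 0.05 Å too long. Co5-C3 is 2.06 Å in the first minimum, 2.11 Å at the transition state and 2.22 Å in the second minimum. C2-C3 stands at 1.41 Å at the saddle point, against 1.40 Å in the first minimum and 1.50 Å in the second minimum, and at the transition state Co5-C2 is 2.06 Å, in the second minimum 1.95 Å. At the saddle point the angle C2-Co5-H5 comes to 88°, and the angle Co5-H5-C3 measures 84° at the saddle. At the end H5 and C3 are held by Co5 in an agostic contact that is not drawn. Zero-point energy is left out of the electronic energies, while a hydrogen moves in this step. The earlier and later steps of the cycle were not computed. Forms with the ligands rearranged were not computed. No other reactive group of the molecule was tried. The drawing fixed which carbon ends on cobalt, and the calculation did not choose it.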